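`N#C[S@:3]([S:4][CH3:6])=[O:1]>>[CH2:6]=[S:4].N#C[S:3][OH:1]`

`COc1ccc([S@:3](=[O:1])[S:4][CH3:6])cc1>>COc1ccc([S:3][OH:1])cc1.[S:4]=[CH2:6]`

Each of the two reactions drawn here, read from left to right, is a syn elimination of a thiosulfinate over five centres, giving a thiocarbonyl compound and a sulfenic acid.

Same core in the cyano member and the 4-methoxyphenyl member: S3 carries O1 as a sulfinyl oxygen and is bonded to S4, and S4 bears a methyl group with carbon C6, one of whose hydrogens is H6. These five atoms are the reacting atoms in both. The bond changes are shared too: H6-C6 breaks, H6-O1 forms and S4-S3 breaks, while C6-S4 rises to a double bond and S3-O1 drops to a single bond.

The one thing that differs is the third group on S3, an atom that loses a bond here. In the cyano member that group is a cyano group, joined to S3 through its carbon. In the 4-methoxyphenyl member it is a benzene ring joined directly to S3, with a methoxy group on the ring carbon opposite that attachment. Either way, the varied group is bonded straight to a reacting atom and has no bond of its own that forms or breaks.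

Each reaction gives two molecules. One is thioformaldehyde, made of C6 and S4, identical for both members. The other is a sulfenic acid: S3 keeps its group and is bonded to O1, and the former H6 now sits on O1.

Gaps of 1.0 kcal/mol or less are left uncalled; both members' barriers are counted from the reactant at its lowest located minimum; both kinds of energy are asked on one set of geometries, optimised at B3LYP-D3(BJ)/def2-SVP, with the harmonic frequencies from there; the level B3LYP-D3(BJ)/def2-SVP and the gas phase hold for every barrier here; zero-point-corrected means that the zero-point energy of the harmonic vibrations is added to the electronic energy.

In electronic energy, the cyano member has a barrier of 15.8 kcal/mol and the 4-methoxyphenyl member one of 18.6 kcal/mol: the two lie 2.8 kcal/mol apart, and the cyano member has the lower barrier.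

In the zero-point-corrected energy one finds a barrier of 12.6 kcal/mol for the cyano member and of 15.2 kcal/mol for the 4-methoxyphenyl member; between the two lies a gap of 2.6 kcal/mol, the cyano member being the lower.

The change from electronic energy to the zero-point-corrected energy moves the cyano member's barrier by -3.2 kcal/mol and the 4-methoxyphenyl member's by -3.4 kcal/mol; the 4-methoxyphenyl member's barrier less the cyano member's makes a gap of +2.8 kcal/mol before the change and of +2.6 kcal/mol after, a move of 0.2 kcal/mol.

Across 64 counted pairs of 51 reactions in this class, the same change of the kind of energy moves a barrier by 3.5 kcal/mol in the median and a pair's gap by 0.1 kcal/mol, sizes without sign; eight of ten gaps move by 0.2 kcal/mol or less; of the 32 pairs whose gap is called in electronic energy, the order is kept in the zero-point-corrected energy by 30, turned round by none and too close to call for 2; the count holds this pair too.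

With a further pair of the class in view, the gap in electronic energy stands for the gap in the zero-point-corrected energy, give or take 0.2 kcal/mol in eight cases of ten; the barriers themselves move at least twice as far: 3.5 kcal/mol in the median against 0.1 kcal/mol; none of these numbers says how accurate the harmonic treatment is.

This pair's gap moves by 0.2 kcal/mol, within the 0.2 kcal/mol that eight of ten keep; the order of the two holds, with the cyano member the lower in electronic energy as in the zero-point-corrected energy.

How often such an estimate holds was counted on some computed cases of the class; for further cases it may hold less often.

Oxidised sulfur needs a larger basis than def2-SVP. On the same geometries the more reliable ωB97M-V/def2-TZVP gives electronic barriers of 28.7 kcal/mol for the cyano member and 30.4 kcal/mol for the 4-methoxyphenyl member.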